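`CC[C:8]#[N+:6][O-:3].COC(=O)[C:2](Br)=[CH2:4]`

Student: In the addition of the nitrile oxide to the bromoacrylate, what do the two new bonds do along the way, and where does the top of the climb lie?

Start with the ring in which everything happens. The reacting atoms are C8, N6 and O3 of the nitrile oxide `CC[C:8]#[N+:6][O-:3]` and C2 and C4 of the alkene `COC(=O)[C:2](Br)=[CH2:4]`, and they form a ring of five atoms at the transition state, with the ester carbonyl group s-cis to the reacting double bond of the alkene. In the nitrile oxide, C8 carries the ethyl group and is drawn with a triple bond to N6, which bears the formal positive charge; O3 bears the formal negative charge. In the alkene, C4 is the methylene end, while C2 carries both the bromine atom and the ester group. The product `CC[C:8]1=[N:6][O:3][C@@:2](Br)(C(=O)OC)[CH2:4]1` shows what has to happen. C8-C4 forms. O3-C2 forms. C8-N6 drops to a double bond, and C4-C2 drops to a single bond. The ring of the product holds one oxygen, one nitrogen and three carbons, and C2 in it is a stereocentre with four different neighbours.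

That leaves the open questions. Do the carbon-carbon bond and the carbon-oxygen bond close side by side, or one after the other? Where on the path does the transition state lie? How high is the climb?

Two conventions are needed for the walk along the path. For the energies, energies are given in electronic energy at B3LYP-D3(BJ)/def2-SVP in the gas phase, unless something else is named, and a barrier is counted from the complex of the two partners. For the bonds, the bond orders are of Wiberg's kind, in the IAO basis and the charges are IAO charges.

Now walk from the reactant end. The place to look is the pair of gaps between the two molecules, the one between C8 and the methylene carbon C4 and the one between O3 and the substituted carbon C2. In the calculation, 24% into the stretch of the path in which the bonds change, the electronic energy at B3LYP-D3(BJ)/def2-SVP in the gas phase stands at 13.9 kcal/mol above the complex of the two partners; C8-C4 is 2.16 Å long (bond order 0.29), O3-C2 is 2.48 Å long (0.14).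

Where does the transition state lie relative to this point? According to the computed path, the transition state comes at 28% of the stretch of the path in which the bonds change. Its height comes out as a barrier of 14.2 kcal/mol in electronic energy above the complex of the two partners at B3LYP-D3(BJ)/def2-SVP in the gas phase. On the same geometry, the second method yields a barrier of 17.0 kcal/mol in electronic energy above the complex of the two partners at ωB97M-V/def2-TZVP//B3LYP-D3(BJ)/def2-SVP in the gas phase.

Beyond the top, keep your eye on the same two gaps, and ask of each one how close it stands to the length of an ordinary single bond. Look also at the energy, which is now counted on the other side of the starting complex. On the product side, 75% into the stretch of the path in which the bonds change, the electronic energy at B3LYP-D3(BJ)/def2-SVP in the gas phase stands at 12.6 kcal/mol below the complex of the two partners; C8-C4 is 1.55 Å long (bond order 0.94), O3-C2 is 1.89 Å long (0.63).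

You can set the two points side by side yourself and read each bond across them. That brings us back to your question about the sequence of the two new bonds. As the calculation follows them, along the path C8-C4 changes before O3-C2.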